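Let us write the step on the board: `[c:6]1c([C@H](C=C)C2=C[C@@](CC(C)=O)(C(=CC2=O)OC)O)ccc(c1OC[CH:2]=[CH2:4])OC>>O=C1C([C@@H](C=C)c2[c:6]3c(OC[C@@H:2]3[CH2:4])c(OC)cc2)=C[C@@](CC(=O)C)(C(OC)=C1)O`. C6 is the ring carbon with the unpaired electron. One ring neighbour of C6 carries the allyloxy oxygen, and the other carries a benzylic carbon bearing a vinyl group and a six-membered ring. C2 is the internal alkene carbon of the allyl group, and C4 is its terminal methylene. Between the two structures C2-C6 forms and C4-C2 turns into a single bond, which leaves the unpaired electron on C4. The drawing shows an attack of an aryl radical on an allyl group that makes a five-membered ring.

What can we say from the structures alone? The forecaster reasoned that the aryl radical would be very reactive. It expected the new sigma bond to release energy and the transition state to be early. The forecaster thought the side chain must twist toward C6 to bring the alkene over the radical orbital, and it expected that twist to add to the barrier. The forecaster judged that the benzylic group beside C6 could rotate away. The forecaster expected the forming C2-C6 bond to remain long in an early transition state. It reasoned that the five-membered closure would constrain that distance somewhat.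

Now the geometries. The alkene in the reactant has C4-C2 at 1.32 Å at the reactant end of the path. The saddle point has C2-C6 of length 2.32 Å in the transition state and C4-C2 measuring 1.35 Å at the saddle. The forecast of 2.30 Å for C2-C6 turned out 0.02 Å too short. On the product side we write C2-C6 measuring 1.53 Å at the end of the path and C4-C2 measuring 1.49 Å at the product end.

Next comes the height of the step: gas-phase electronic energy is meant, measured from the reactant-side minimum. The neural network potential OrbMol v2 gave both geometries and energies. The reactant faces a 5.3 kcal/mol barrier. As for the height, the blind guess of 5.0 kcal/mol for the barrier lay 0.3 kcal/mol too low. Over the whole step we get a -30.9 kcal/mol reaction energy, between the path's two minima. One initial conformer underlies the barrier. The potential was trained to match ωB97M-V/def2-TZVPD.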